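`CO[C:2](=[O:7])[CH-:5][N+:1]#[C:6]c1ccccc1F`

Bonds to make and break at C6, O7, C2, C5 and N1, as drawn: `CO[C:2](=[O:7])[CH-:5][N+:1]#[C:6]c1ccccc1F>>CO[c:2]1[o:7][c:6](-c2ccccc2F)[n:1][cH:5]1`. As drawn, from left to right, this step is a ring closure of a C-acyl nitrile ylide to an oxazole. On the left stands one open-chain molecule, a methyl ester whose carbonyl carbon C2 is attached to C5. C5 carries one hydrogen and a formal negative charge, and N1, attached to it, carries a formal positive charge. N1 is triply bonded to C6, the other end of the chain, and C6 bears a phenyl ring with fluorine in an ortho position. On the right stands again one molecule, a five-membered oxazole ring with a methoxy group and a fluorophenyl group as its substituents, and the formal charges of the left side are gone. The new bond is C6-O7. O7 begins as the carbonyl oxygen of the ester, bonded to C2 alone, and ends as the ring oxygen, bonded to C2 and C6. C6 has two bonded neighbours on the left, and O7 becomes its third. No bond breaks outright in the drawing. C2-O7, double on the left, drops to a single bond. C5-C2, single on the left, rises to a double bond. C6-N1 is drawn triple on the left and double on the right. Each reaction energy is the difference between the reactant and the product, each at its lowest located minimum: what the product side has, less what the reactant side has; throughout this class one molecule becomes another; energies, geometries and harmonic frequencies alike come from B3LYP-D3(BJ)/def2-SVP, gas phase; free energies are for ideal gases at 298.15 K, each species at 1 atm; the entropy term of a correction is minus that temperature times the change of entropy, so a loss of entropy gives it a plus sign. The correction of this step is +4.1 kcal/mol: its reaction energy is -22.3 kcal/mol in electronic energy and -18.2 kcal/mol in free energy. Of this correction +1.1 kcal/mol is zero-point energy and thermal enthalpy and +3.0 kcal/mol the entropy term. Over all 17,607 computed steps in which one molecule becomes another, whatever their class, none larger than 26 non-hydrogen atoms, +0.1 kcal/mol is the median correction, and from -1.6 kcal/mol to +3.1 kcal/mol lie four in five; for a step whose class is not counted, that gives the rule by the count of molecules: the electronic reaction energy as it stands, margin 3.0 kcal/mol. +4.0 kcal/mol is the median correction of 54 counted steps of this one class; four in five of them lie from +2.9 kcal/mol to +4.7 kcal/mol; this step lies inside that range. The class's own rule puts the reaction energy in free energy of a further step of the class at its electronic reaction energy plus 4.0 kcal/mol, margin 1.1 kcal/mol (how far that range reaches from its median: at least four in five of the counted steps stay within that margin); a margin here is on the correction alone, not on the reaction energy's own accuracy. This step by the count of molecules: -22.3 kcal/mol unchanged, against -18.2 kcal/mol from the calculation, a gap of 4.1 kcal/mol, outside the count's margin of 3.0 kcal/mol. The class's rule, worked likewise: -22.3 kcal/mol plus 4.0 kcal/mol gives -18.3 kcal/mol, and that lies 0.1 kcal/mol from the computed -18.2 kcal/mol, inside the class's margin of 1.1 kcal/mol; the nearer estimate is the class's. B3LYP-D3(BJ)/def2-SVP puts this step's electronic reaction energy too high: on the same geometries ωB97M-V/def2-TZVP gives -29.7 kcal/mol.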